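`N#CC[N:3]=[N+:5]=[N-:8].CO/[CH:6]=[CH:7]\C`

Let us draw the ring in which the bonds change: N3, N5, N8, C6, C7, the five atoms that meet at the saddle point. Three of them come from the azide `N#CC[N:3]=[N+:5]=[N-:8]`, whose N3 carries the cyanomethyl group and whose N8 is the terminal nitrogen with the formal negative charge. The other two come from the alkene `C/[CH:7]=[CH:6]\OC`, where C6 bears the methoxy group and C7 the methyl group. We write the whole step as `N#CC[N:3]=[N+:5]=[N-:8].CO/[CH:6]=[CH:7]\C>>CO[C@H:6]1[N:8]=[N:5][N:3](CC#N)[C@H:7]1C`.

What has to happen? Two bonds form: N3-C7 is a new bond, and N8-C6 is a new bond as well. C7-C6 drops to a single bond, and so does N3-N5. In the product `CO[C@H:6]1[N:8]=[N:5][N:3](CC#N)[C@H:7]1C` the methoxy carbon is joined to N8 and the methyl carbon to N3, so the heterocycle we draw has five members, with a double bond between N5 and N8.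

Now we need an energy, and with it a convention. For everything we write on the board from here, the level is B3LYP-D3(BJ)/def2-SVP in the gas phase and the energies are given in electronic energy, unless something else is named; a barrier is counted from the separated molecules. The saddle point and the minima on both sides were optimised there, and every other level is a single point on those structures.

How high is the climb at the geometry's own level, and what does the step give back? We get a barrier of 12.5 kcal/mol in electronic energy above the separated molecules at B3LYP-D3(BJ)/def2-SVP in the gas phase. The other side of the step lies at a reaction energy of -31.5 kcal/mol in electronic energy between the separate, relaxed molecules of the two sides at B3LYP-D3(BJ)/def2-SVP in the gas phase.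

What does the number look like elsewhere? We begin with the level that keeps the same names apart from the correction term, and there we find a barrier of 20.1 kcal/mol in electronic energy above the separated molecules at B3LYP/def2-SVP//B3LYP-D3(BJ)/def2-SVP in the gas phase. Against our starting point, in electronic energy in the gas phase, the change from B3LYP-D3(BJ)/def2-SVP to B3LYP/def2-SVP//B3LYP-D3(BJ)/def2-SVP raises the barrier, counted from the separated molecules, by 7.6 kcal/mol.

Next we keep that name in front and exchange the basis set, which yields a barrier of 18.6 kcal/mol in electronic energy above the separated molecules at B3LYP/6-31G(d)//B3LYP-D3(BJ)/def2-SVP in the gas phase. Here in electronic energy in the gas phase, the change from B3LYP-D3(BJ)/def2-SVP to B3LYP/6-31G(d)//B3LYP-D3(BJ)/def2-SVP raises the barrier, counted from the separated molecules, by 6.1 kcal/mol.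

Then we turn to the two levels with other names altogether. One of them has a barrier of 16.4 kcal/mol in electronic energy above the separated molecules at PBE0-D3(BJ)/def2-TZVP//B3LYP-D3(BJ)/def2-SVP in the gas phase, and in electronic energy in the gas phase, the change from B3LYP-D3(BJ)/def2-SVP to PBE0-D3(BJ)/def2-TZVP//B3LYP-D3(BJ)/def2-SVP raises the barrier, counted from the separated molecules, by 3.9 kcal/mol. For the remaining one the board shows a barrier of 18.2 kcal/mol in electronic energy above the separated molecules at M06-2X/6-311+G(d,p)//B3LYP-D3(BJ)/def2-SVP in the gas phase. As for its distance from our starting point, in electronic energy in the gas phase, the change from B3LYP-D3(BJ)/def2-SVP to M06-2X/6-311+G(d,p)//B3LYP-D3(BJ)/def2-SVP raises the barrier, counted from the separated molecules, by 5.7 kcal/mol.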